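The groups on and next to the reacting atoms can be read directly from the labelled drawing: `O=c1o[cH:1][cH:9][cH:4][cH:7]1.CC/[CH:6]=[CH:2]/C=O>>CC[C@H:6]1[C@@H:7]2C(=O)O[C@@H:1]([CH:9]=[CH:4]2)[C@@H:2]1C=O`. The step drawn here, read from left to right, is a Diels-Alder reaction of a 2-pyrone with an alkene. On the left stand two molecules. The cyclic molecule has a ring oxygen, with a carbonyl group on a carbon beside it. Its labelled carbons run C1, C9, C4, C7 round the ring: C1 carries the ring oxygen, and C7 stands next to the carbonyl carbon. The alkene is an open chain with a double bond between C6 and C2; C6 bears an ethyl group, C2 bears a formyl group, and the two groups stand trans as drawn. On the right stands one molecule, a bridged bicyclic lactone with C1 and C7 as its bridgeheads. Two bonds form: C7-C6 joins the carbon next to the lactone carbonyl to the ethyl-bearing carbon, and C1-C2 joins the oxygen-bearing carbon to the formyl-bearing carbon. No two atoms bonded on the left are parted on the right. C6-C2 drops to a single bond, C7-C4 drops to a single bond, C9-C1 drops to a single bond, and C4-C9 rises to a double bond. C1, C2, C6 and C7 each carry one hydrogen on both sides, and all four are drawn on the right as stereocentres with a defined configuration. The geometries, the harmonic frequencies and the energies all come from one level, B3LYP-D3(BJ)/def2-SVP in the gas phase; in this class two molecules become one; both reaction energies are differences between the separate, relaxed molecules of the two sides, product side less reactant side. The electronic reaction energy of this step, -20.7 kcal/mol, becomes -16.5 kcal/mol with zero-point energy: the correction amounts to +4.2 kcal/mol. The correction is a change in zero-point energy, the energy that every vibration keeps even at absolute zero: where two molecules join, part of their translation and rotation turns into new vibrations, which add to the product side's zero-point energy. Class aside, over 22,029 computed steps in which two molecules become one, none larger than 28 non-hydrogen atoms, +4.5 kcal/mol is the median correction, and from +3.4 kcal/mol to +5.6 kcal/mol lie four in five; without a class to go by, the estimate is the electronic reaction energy plus 4.5 kcal/mol, give or take 1.1 kcal/mol. That count is mostly of cycloadditions, though, and a whole class of any kind can lie outside its margin. In this one class 317 steps are counted: median correction +4.5 kcal/mol, four fifths of them between +4.1 kcal/mol and +4.9 kcal/mol; the step told here stands inside that range. The finer rule puts the reaction energy with zero-point energy of a further step of the class at its electronic reaction energy plus 4.5 kcal/mol, margin 0.4 kcal/mol, that range's farthest reach from its median; what the margin covers is the correction's spread, not the error of a reaction energy. On this step the coarser rule gives -16.2 kcal/mol against -16.5 kcal/mol computed: 0.3 kcal/mol apart, inside the coarser rule's margin of 1.1 kcal/mol. With the class known, -20.7 kcal/mol plus 4.5 kcal/mol comes to -16.2 kcal/mol, which leaves 0.3 kcal/mol to the computed -16.5 kcal/mol, inside the class's margin of 0.4 kcal/mol; of the two rules neither lands nearer.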